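`C=CC[N+:8](=[CH2:6])[O-:9].O=C1OC[CH:4]=[CH:1]1`

What sits on the reacting atoms? Start with the molecule that holds N8. N8 carries a formal plus charge, an allyl group, a double bond to the methylene carbon C6 and a single bond to O9, and O9 carries the formal minus charge. Now the other molecule, a five-membered ring ester. Its double bond is C4-C1. C1 stands next to the carbonyl carbon, and C4 stands next to the ring's methylene group, which is bonded to the ring oxygen.

Here is the step as drawn: `C=CC[N+:8](=[CH2:6])[O-:9].O=C1OC[CH:4]=[CH:1]1>>C=CC[N:8]1[CH2:6][C@H:4]2COC(=O)[C@H:1]2[O:9]1`. As drawn, from left to right, this step is a 1,3-dipolar cycloaddition of a nitrone to an alkene.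

What must change? Two bonds form, C6-C4 and O9-C1, so a new five-membered ring closes on N8 and shares C4-C1 with the ring ester. C6-N8 drops to a single bond, and C4-C1 drops to a single bond. The allyl group stays as drawn.

Where does the geometry come from? The saddle point and the minima on both sides were optimised at B3LYP-D3(BJ)/def2-SVP, and every other level you meet here is a single point on those geometries. At the saddle point the reacting atoms form a ring of five atoms, and its shape is endo. So you have two open questions: how high is the barrier at each level, and how far does each level stand from the geometry's own?

Unless something else is named, an energy here is an electronic energy at B3LYP-D3(BJ)/def2-SVP in the gas phase and a barrier is counted from the separated molecules. What does the geometry's own level say? The calculation gives a 4.9 kcal/mol barrier in electronic energy above the separated molecules at B3LYP-D3(BJ)/def2-SVP in the gas phase. What about another functional on the same basis set? There you have a 3.2 kcal/mol barrier in electronic energy above the separated molecules at PBE0-D3(BJ)/def2-SVP//B3LYP-D3(BJ)/def2-SVP in the gas phase. And that functional with the other basis set? This single point yields a 9.0 kcal/mol barrier in electronic energy above the separated molecules at PBE0-D3(BJ)/def2-TZVP//B3LYP-D3(BJ)/def2-SVP in the gas phase.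

Now look at the far end of the path, the product, in the same order. The geometry's own level has a reaction energy that comes to -27.2 kcal/mol in electronic energy between the separate, relaxed molecules of the two sides at B3LYP-D3(BJ)/def2-SVP in the gas phase. The next single point brings a reaction energy that comes to -34.2 kcal/mol in electronic energy between the separate, relaxed molecules of the two sides at PBE0-D3(BJ)/def2-SVP//B3LYP-D3(BJ)/def2-SVP in the gas phase. The last one brings a reaction energy that comes to -28.7 kcal/mol in electronic energy between the separate, relaxed molecules of the two sides at PBE0-D3(BJ)/def2-TZVP//B3LYP-D3(BJ)/def2-SVP in the gas phase.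

What separates each barrier from the geometry's own level, in size and direction? Take the same basis set again: in electronic energy in the gas phase, the change from B3LYP-D3(BJ)/def2-SVP to PBE0-D3(BJ)/def2-SVP//B3LYP-D3(BJ)/def2-SVP lowers the barrier, counted from the separated molecules, by 1.7 kcal/mol. For the remaining level, in electronic energy in the gas phase, the change from B3LYP-D3(BJ)/def2-SVP to PBE0-D3(BJ)/def2-TZVP//B3LYP-D3(BJ)/def2-SVP raises the barrier, counted from the separated molecules, by 4.1 kcal/mol.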